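The forecaster saw the structures of the step, `C=[C:1](O)[NH:7][C-:4]=[NH2+:9]>>[H]/[N:7]=[C:4](\[C:1](=C)O)[NH2:9]`, and the list of bonds that change, and it saw no number of the calculation. As drawn, C1 carries a hydroxyl group and a methylene end, and it is joined to N7. N7 links C1 to C4, and C4 bears a formal negative charge beside N9, which bears a formal positive charge. In the product C1 stands on C4, and N7 and N9 both remain on C4. So C4-C1 forms and C1-N7 breaks in the same step, while C4-N9 drops to a single bond and C4-N7 rises to a double bond.

The forecaster pictured C4 as a carbene centre with a lone pair. It reasoned that N7 and N9 would both push electron density into the empty p orbital of that centre. The forecaster expected the group on N7 to migrate to C4 through a bridged three-membered arrangement, with C1 partially bonded to both neighbours. It judged that donation from N7 would strongly stabilise the carbene and, mistakenly, that the same donation would give C1-N7 partial double-bond character (donation into the carbene gives that to C4-N7, while any in C1-N7 comes from conjugation with the vinyl group). In the forecaster's view, both effects should raise the barrier above that of shifts in simple alkyl carbenes. It argued that the pi system of the vinyl group should interact with the carbene p orbital during the transfer. It mistakenly held that the hydroxyl group should also make C1 more nucleophilic (the nucleophilic carbon of the enol is the methylene end), and on that premise it expected both effects to lower the cost compared with a saturated group. The forecaster judged that the migrating ability of the enol carbon would balance against the stabilisation of the carbene, and it guessed a single value for the barrier from that balance. At the saddle point C1-N7 should be stretched past a normal single bond but should remain unsevered. It expected the forming C4-C1 bond to be somewhat longer, to suit a bridged geometry. The forecaster expected a closed-shell, conjugated product, and it argued that the step should be strongly downhill. The forecaster concluded that this drive and the need to break a partly conjugated bond should place the transition state centrally.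

The energies come next. For these, the level is ωB97M-V/def2-TZVP//B3LYP-D3(BJ)/def2-SVP in the gas phase and the energies are given in electronic energy, unless something else is named; a barrier is counted from the minimum at the reactant end of the path. The calculation gives a barrier of 54.2 kcal/mol in electronic energy above the minimum at the reactant end of the path at ωB97M-V/def2-TZVP//B3LYP-D3(BJ)/def2-SVP in the gas phase. The blind forecast of 30.0 kcal/mol for the barrier in electronic energy above the minimum at the reactant end of the path at ωB97M-V/def2-TZVP//B3LYP-D3(BJ)/def2-SVP in the gas phase was 24.2 kcal/mol too low. For the step as a whole it has a -27.7 kcal/mol reaction energy in electronic energy between the minima at the two ends of the path at ωB97M-V/def2-TZVP//B3LYP-D3(BJ)/def2-SVP in the gas phase.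

The geometry of the breaking bond runs from a C1-N7 distance of 1.40 Å at the reactant end of the path to a C1-N7 distance of 1.59 Å at the transition state. The forecast of 1.80 Å for C1-N7 was 0.21 Å too long. The new carbon-carbon bond has a C4-C1 distance of 1.50 Å at the product end of the path, set against a C4-C1 distance of 1.61 Å at the transition state. The forecast of 2.00 Å for C4-C1 was 0.39 Å too long.

What remains is the look of the saddle point. Charges are IAO charges and bond orders are Wiberg bond orders in the IAO basis, at B3LYP-D3(BJ)/def2-SVP. The two bonds being exchanged show a C4-C1 bond order of 0.68 at the transition state and a C1-N7 bond order of 0.71. The other two bonds at C4 show a C4-N9 bond order of 1.37 and a C4-N7 bond order of 1.18. The charge on C4 runs from -0.13 e on C4 at the reactant end of the path to 0.05 e on C4 at the transition state, and the charge on N7 runs from -0.27 e on N7 at the reactant end of the path to -0.44 e on N7 at the transition state. The path runs in one stage. C4-C1 has covered 67% of the way to its product bond order at the transition state, while C1-N7 has covered 34% of the way to its product bond order. Along the path C1-N7 lags behind C4-C1. On average the two forming and breaking bonds stand at 51% of their change in bond order at the transition state. The blind forecast that the transition state would be central holds: the saddle point is central.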